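`C#[C:7]/[C:6](=[C:2](/N)O)[NH2:5]`

The bond to make is C2-C7 and the bond to break is C6-C7, in `C#[C:7]/[C:6](=[C:2](/N)O)[NH2:5]>>C#[C:7][C:2](N)(O)[C-:6]=[NH2+:5]`. What is called its class here: steps of two public data sets, computed anew, whose bonds form, break and change in order between the same elements and in the same pattern as this one's. The reactant is an open chain of four carbons carrying two nitrogens and one oxygen, and it has no formal charge. At its centre stands the double bond C2-C6, and neither of these two carbons bears a hydrogen. C2 bears an amino group and a hydroxyl group. C6 bears the second amino group, whose nitrogen is N5, and an ethynyl group attached through C7. The outer end of the ethynyl group is a carbon with one hydrogen, and the triple bond to it is drawn the same on both sides of the arrow. The step takes the whole ethynyl group off C6 and puts it on the neighbouring C2. One carbon-carbon bond forms and one breaks, both at C7, and every hydrogen stays on the atom that held it in the reactant. At the saddle point C2, C6 and C7 make up a ring of three atoms, and C6-N5 lies outside that ring. In the product C2 is a saturated carbon with four single bonds, to C6, to C7, to its amino group and to its hydroxyl group. C2-C6 drops to a single bond and C6-N5 rises to a double bond. C6 now bears a formal negative charge and N5, with its two hydrogens, a formal positive one, so the molecule as a whole remains neutral. Electronic energies in the gas phase, barriers from the minimum at the reactant end of the path; both levels on geometries from B3LYP-D3(BJ)/def2-SVP. This step's barrier is 74.9 kcal/mol at B3LYP/def2-SVP and 74.8 kcal/mol at B3LYP-D3(BJ)/def2-SVP: it moves by -0.1 kcal/mol. Of its class 116 steps are computed alike: for them that move has a median of -0.1 kcal/mol, and eight of ten lie between -0.6 kcal/mol and +0.3 kcal/mol: this step lies inside that span. A small median move, -0.1 kcal/mol: what counts on a next step of this class computed alike is the allowance, 0.5 kcal/mol around the barrier at B3LYP/def2-SVP with the median added: it held in eight of ten or more of these steps. For this step too the sum came within the allowance: 74.8 kcal/mol, 0.0 kcal/mol from its barrier at B3LYP-D3(BJ)/def2-SVP; without the median added the miss is 0.1 kcal/mol; this step is itself among the 116 steps counted.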